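`C[N:7]([CH:3]=[O:5])[SiH:1](C)C>>C/[N:7]=[CH:3]/[O:5][SiH:1](C)C`

`C[N:7]([C:3](C(F)F)=[O:5])[SiH:1](C)C>>C/[N:7]=[C:3](\C(F)F)[O:5][SiH:1](C)C`

The two reactions drawn here belong to one class: read from left to right, each is a 1,3-shift of a silyl group from nitrogen to oxygen.

One group distinguishes the two structures: the substituent on C3 is a hydrogen atom in the hydrogen member and a difluoromethyl group in the difluoromethyl member. The reactant of the hydrogen member is a formamide, and that of the difluoromethyl member is a difluoroacetamide. In each, N7 carries a methyl group, the carbonyl carbon C3 and a dimethylsilyl group, and C3 is double-bonded to O5. The silicon atom Si1 bears two methyl groups and one hydrogen atom. In both reactions the Si1-O5 bond forms and the Si1-N7 bond breaks. The N7-C3 bond rises to a double bond, and the C3-O5 bond drops to a single bond. The varied group stands directly on C3, the atom between N7 and O5. C3 takes part in neither the bond that forms nor the bond that breaks, and it stays bonded to N7 and O5 throughout. Each product is a silyl imidate, with the dimethylsilyl group on O5 and the methyl group on N7. C3 retains its hydrogen atom in one product and its difluoromethyl group in the other.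

All barriers here come from one level, B3LYP-D3(BJ)/def2-SVP, in the gas phase; the two barriers have one kind of zero: the reactant at its lowest located minimum; which barrier is the lower is said only for gaps over 1.0 kcal/mol; both kinds of energy are asked on one set of geometries, optimised at B3LYP-D3(BJ)/def2-SVP, with the harmonic frequencies from there; zero-point-corrected means that the zero-point energy of the harmonic vibrations is added to the electronic energy.

For the hydrogen member the barrier in electronic energy is 20.0 kcal/mol, for the difluoromethyl member it is 18.4 kcal/mol, a gap of 1.6 kcal/mol with the difluoromethyl member as the lower.

In the zero-point-corrected energy the barrier is 19.6 kcal/mol for the hydrogen member and 17.7 kcal/mol for the difluoromethyl member; the gap is 1.9 kcal/mol, and the lower barrier is the difluoromethyl member's.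

The change from electronic energy to the zero-point-corrected energy moves the hydrogen member's barrier by -0.4 kcal/mol and the difluoromethyl member's by -0.7 kcal/mol; the difluoromethyl member's barrier less the hydrogen member's makes a gap of -1.6 kcal/mol before the change and of -1.9 kcal/mol after, a move of 0.3 kcal/mol.

Across 244 counted pairs of 171 reactions in this class, the sizes of the moves have these medians: 0.5 kcal/mol for a barrier, 0.2 kcal/mol for a gap; for eight of ten gaps the move is 0.3 kcal/mol or less; of the 162 pairs whose gap is called in electronic energy, the order is kept in the zero-point-corrected energy by 151, turned round by none and too close to call for 11; this pair is one of those counted.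

Turning to a further pair of the class, the gap in the zero-point-corrected energy is estimated as the gap in electronic energy, plus or minus 0.3 kcal/mol in eight cases of ten; the barriers themselves move at least twice as far: 0.5 kcal/mol in the median against 0.2 kcal/mol; these numbers leave aside how near the harmonic treatment comes to the truth.

For this pair the gap's move is 0.3 kcal/mol: within the 0.3 kcal/mol of eight in ten; the order of the two holds, with the difluoromethyl member the lower in electronic energy as in the zero-point-corrected energy.

How often such an estimate holds was counted on some computed cases of the class; for further cases it may hold less often.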